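`[Au+:4]<-1(<-[C:2](#[CH:5]1)CN[C:6]([C@@H]1Oc2c(C1)cc(c(c2Cl)Cl)C(c1ccccc1)=O)=[O:3])<-[C:1]1N(C(=C(N1C)C)C)C`

On both sides of the step Au4 keeps the carbene carbon C1, and the dihydrobenzofuran, with its chlorine atoms and its benzoyl group, stays attached to C6 through the same stereocentre. The step reads `[Au+:4]<-1(<-[C:2](#[CH:5]1)CN[C:6]([C@@H]1Oc2c(C1)cc(c(c2Cl)Cl)C(c1ccccc1)=O)=[O:3])<-[C:1]1N(C(=C(N1C)C)C)C>>[Au:4](/[CH:5]=[C:2]1/[O:3][C:6]([C@@H]2Oc3c(cc(c(c3Cl)Cl)C(c3ccccc3)=O)C2)=[NH+]C1)<-[C:1]1N(C)C(=C(C)N1C)C`. What happens here is the attack of an amide oxygen on an alkyne bound to gold. The ligands of Au4 at the start include a tetramethyl imidazolylidene carbene, and Au4 also holds the alkyne C2-C5 side-on, with a hydrogen on C5 and a methylene group on C2. The neural network potential OrbMol v2 supplied both geometries and energies. The complex is a cation with one charge, treated without a counterion. This is a single step of the cycle, from a complex treated as formed. As drawn, C2-O3 forms, and Au4-C2 breaks. O3 is the carbonyl oxygen on C6, and the C2-O3 bond completes a five-membered ring of C2, O3, C6, the nitrogen and the methylene carbon, while gold ends on the vinyl carbon C5.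

The drawing leaves the path open. How far has O3 come to C2 in the transition structure, and how much of the Au4-C2 contact has gone by then? Does gold slide onto C5, and what does the step cost in energy?

At the saddle point C2-O3 is 1.88 Å, in the second minimum 1.51 Å. In the first minimum Au4-C2 is 2.27 Å, at the saddle point 2.81 Å, in the second minimum 2.99 Å. On the gold side, Au4-C5 runs from 2.21 Å through 2.09 Å at the saddle to 2.05 Å. Along the former alkyne, C5-C2 runs from 1.22 Å in the first minimum to 1.27 Å in the transition structure and to 1.31 Å in the second minimum. In the amide, at the saddle point O3-C6 is 1.25 Å; it is 1.21 Å in the first minimum and 1.29 Å in the second minimum. Around C5, at the transition state the angle Au4-C5-C2 comes to 112°; it is 77° in the first minimum and 125° in the second minimum. At the metal, at the saddle point the angle C1-Au4-C5 is 168°, in the second minimum 166°.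

OrbMol v2 imitates ωB97M-V/def2-TZVPD; a small network taught at this level on like steps corrected the electronic energies. The electronic energies hold no zero-point energy. Energies are gas-phase electronic energy, counted from the first minimum. The path crosses a barrier that comes to 21.5 kcal/mol. The path began from a single starting conformer. The second minimum sits 16.7 kcal/mol above the first. The product complex faces a barrier that comes to 4.8 kcal/mol for the way back.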